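`CC[C:4](/[CH:8]=[CH:1]\[CH:9]=[CH2:7])=[CH2:5]`

One bond has to be made: C7-C5 forms between the two methylene ends of the open chain `CC[C:4](/[CH:8]=[CH:1]\[CH:9]=[CH2:7])=[CH2:5]`. No bond breaks. The other five changes are shifts of order along the chain that links these ends. C7-C9 drops to a single bond, C1-C8 drops to a single bond and C4-C5 drops to a single bond, while C9-C1 rises to a double bond and C8-C4 rises to a double bond. C4 carries the ethyl group and keeps it. The product `CC[C:4]1=[CH:8][CH:1]=[CH:9][CH2:7][CH2:5]1` is a six-membered ring with two double bonds, and C5 and C7 stand in it as neighbouring saturated carbons.

The saddle point and the minima on both sides were optimised at B3LYP-D3(BJ)/def2-SVP in the gas phase; every other level is a single point on those geometries. How high is the barrier of this ring closure, and how much does the number depend on the level that is named with it? A convention comes before the energies: unless something else is named, an energy here is an electronic energy at B3LYP-D3(BJ)/def2-SVP in the gas phase, and a barrier is counted from the reactant at its lowest located minimum. For the ring closure the calculation finds a barrier in electronic energy above the reactant at its lowest located minimum at B3LYP-D3(BJ)/def2-SVP in the gas phase that comes to 25.7 kcal/mol. The levels now come by name, one after another. Next stands a barrier in electronic energy above the reactant at its lowest located minimum at B3LYP/6-31G(d)//B3LYP-D3(BJ)/def2-SVP in the gas phase that comes to 27.3 kcal/mol. Then comes a barrier in electronic energy above the reactant at its lowest located minimum at M06-2X/def2-TZVP//B3LYP-D3(BJ)/def2-SVP in the gas phase that comes to 28.6 kcal/mol. The fourth value is a barrier in electronic energy above the reactant at its lowest located minimum at PBE0-D3(BJ)/def2-TZVP//B3LYP-D3(BJ)/def2-SVP in the gas phase that comes to 25.2 kcal/mol. The series of barriers closes with a barrier in electronic energy above the reactant at its lowest located minimum at ωB97X-D/def2-SVP//B3LYP-D3(BJ)/def2-SVP in the gas phase that comes to 27.0 kcal/mol.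

What does each level give for the energy of the ring against the open chain? At the geometry's own level the computed result is a reaction energy of -20.9 kcal/mol in electronic energy between the separate, relaxed molecules of the two sides at B3LYP-D3(BJ)/def2-SVP in the gas phase. The second level yields a reaction energy of -19.5 kcal/mol in electronic energy between the separate, relaxed molecules of the two sides at B3LYP/6-31G(d)//B3LYP-D3(BJ)/def2-SVP in the gas phase. The third has a reaction energy of -21.5 kcal/mol in electronic energy between the separate, relaxed molecules of the two sides at M06-2X/def2-TZVP//B3LYP-D3(BJ)/def2-SVP in the gas phase. The fourth has a reaction energy of -23.9 kcal/mol in electronic energy between the separate, relaxed molecules of the two sides at PBE0-D3(BJ)/def2-TZVP//B3LYP-D3(BJ)/def2-SVP in the gas phase, and the fifth a reaction energy of -26.4 kcal/mol in electronic energy between the separate, relaxed molecules of the two sides at ωB97X-D/def2-SVP//B3LYP-D3(BJ)/def2-SVP in the gas phase.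

The shifts of the barrier against the geometry's own level keep the same order of levels. In electronic energy in the gas phase, the change from B3LYP-D3(BJ)/def2-SVP to B3LYP/6-31G(d)//B3LYP-D3(BJ)/def2-SVP raises the barrier, counted from the reactant at its lowest located minimum, by 1.6 kcal/mol. In electronic energy in the gas phase, the change from B3LYP-D3(BJ)/def2-SVP to M06-2X/def2-TZVP//B3LYP-D3(BJ)/def2-SVP raises the barrier, counted from the reactant at its lowest located minimum, by 2.9 kcal/mol. In electronic energy in the gas phase, the change from B3LYP-D3(BJ)/def2-SVP to PBE0-D3(BJ)/def2-TZVP//B3LYP-D3(BJ)/def2-SVP moves the barrier, counted from the reactant at its lowest located minimum, by 0.6 kcal/mol, which counts as about the same. In electronic energy in the gas phase, the change from B3LYP-D3(BJ)/def2-SVP to ωB97X-D/def2-SVP//B3LYP-D3(BJ)/def2-SVP raises the barrier, counted from the reactant at its lowest located minimum, by 1.3 kcal/mol.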